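What could a forecaster see of this step, and what stayed hidden? It saw the structures, the bonds that change and the conditions of the calculation, but no number from it. The reaction as drawn is `c1(cc(C#N)cc(c1-c1c(N[C@H](C)C(C)C)n2ncnc2n[c:9]1[Cl:2])F)F.c1[n-:3]ccc1>>[C@@H](C(C)C)(Nc1c(-c2c(F)cc(C#N)cc2F)[c:9](-[n:3]2cccc2)nc2ncnn12)C.[Cl-:2]`. In the substrate C9 bears Cl2 and is bonded to a ring nitrogen, and the ring carbon on its other side carries the aryl group with two fluorines and a cyano group. In the pyrrolide the negative charge is drawn on N3. C9-N3 forms and C9-Cl2 breaks. The drawing shows an attack of an anionic nucleophile on an aromatic carbon that carries a halogen.

The forecaster reasoned that the fused ring system would be very good at accepting charge. It judged the pyrrolide a moderate nucleophile because that anion was stabilised and delocalised. Chloride should be a good leaving group in the gas phase. The forecaster argued from these points toward its figure for the barrier. The forecaster expected any addition intermediate to be shallow or absent because chloride should leave so easily. The transition state should then look nearly concerted, with an addition-like character. The forecaster pictured the nucleophile as well engaged, with C9-N3 clearly longer than a normal single bond. C9-Cl2 should be stretched only moderately beyond its normal length because the ring would take up much of the charge.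

What has to be known to test all this? Three things: the height of the barrier and the length of each changing bond at the saddle point. The terms come ahead of any energy: the measure is gas-phase free energy (298 K and 1 atm, low modes treated after Grimme), from the partners' complex. OrbMol v2 (a neural network potential) provided both geometries and energies.

How high, then, is the barrier? The calculation shows a 3.8 kcal/mol barrier. The blind guess of 10.0 kcal/mol for the barrier proved 6.2 kcal/mol too high. Just one starting conformer and arrangement of the partners was followed.

How does the product side compare? This step carries a reaction energy of -33.7 kcal/mol, from start to end of the path, with the products together as one complex.

Now the saddle point itself, and one more term has to be fixed for it: charges and Wiberg bond orders are those of GFN2-xTB. How close do the two atoms of the new bond stand? The product has C9-N3 at 1.41 Å at the path's product end, and the saddle point has C9-N3 measuring 2.19 Å at the saddle. The forecast of 1.90 Å for C9-N3 was 0.29 Å too short. The optimised structure of the saddle point carries C9-N3 with a bond order of 0.28.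

And the bond that breaks? The same saddle point carries C9-Cl2 with a bond order of 0.95. The reactant shows a C9-Cl2 separation of 1.73 Å in the path's first minimum, and the saddle point shows C9-Cl2 measuring 1.76 Å in the transition state. The forecast of 2.05 Å for C9-Cl2 lay 0.29 Å too long. The potential was trained to match ωB97M-V in def2-TZVPD. The energy of the saddle point was lowered by three tenths of a kcal/mol, a shift fitted to DFT on steps of this kind.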